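Look at the two reactants as drawn, `C#[C:9][CH:5](C)[OH:7]` and `N=[C:3]=[O:1]`. In the alcohol, C5 carries a methyl group, a hydrogen, the hydroxyl oxygen O7 with H7 on it, and the alkyne carbon C9. In the other reactant C3 sits between a nitrogen and O1, with a double bond drawn to each. What must change to reach `C[CH:5]=[O:7]` and `[H]/N=[C:3](/[OH:1])[C:9]#C`? C9-C3 forms and H7-O1 forms. C5-C9 breaks and O7-H7 breaks. C5-O7 rises to a double bond, and C3-O1 drops to a single bond. The reacting atoms O1, C3, C9, C5, O7 and H7 form a ring of six atoms at the transition state.

What would you expect from the structures alone? The forecaster reasoned that breaking the carbon-carbon bond at the alkyne would be the costly event. It reasoned that the second reactant would have to bend and give up the stabilisation of its cumulated double bonds. The forecaster judged that the six-membered ring and an electrophilic C3 should keep the cost below that of a four-centre process. For the hydrogen, the forecaster argued that a transfer between two oxygens should be easy. It reasoned that the alkynyl group could leave only with electron push from O7, so the hydrogen was expected to lie closer to O1 than to O7. From the distances the forecaster concluded that H7-O1 would be slightly further along than O7-H7.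

The RGD1 data set reports no path followed from this saddle point at a DFT level; it assigned the saddle point to this reaction with a trained classifier. The saddle point and the energies are the set's: electronic energies at B3LYP-D3/TZVP in the gas phase, each side as the set optimised it, each molecule on its own. Ours, at B3LYP-D3(BJ)/def2-SVP on the set's geometries, are the bond orders (Wiberg, IAO basis) and the IAO charges.

Where do the four bonds stand at the saddle point? The optimised structure has 1.65 Å for C9-C3 and 1.38 Å for H7-O1 and 1.90 Å for C5-C9 and 1.07 Å for O7-H7 at the transition state. On the forming bond to hydrogen, the forecast of 1.15 Å for H7-O1 came out 0.23 Å too short. For the hydroxyl bond that breaks: the forecast of 1.29 Å for O7-H7 came out 0.22 Å too long. How far has each bond come? On the hydrogen's side, H7-O1 stands at 34% of its change in bond order, and O7-H7 stands at 34% of its change in bond order. The blind forecast that H7-O1 would be further along than O7-H7 at the transition state stays open: the calculation does not settle it. Now the carbon bonds: C9-C3 stands at 70% of its change in bond order at the transition state, and C5-C9 stands at 52% of its change in bond order. Set against each other, C9-C3 is further along than C5-C9 at the transition state. Set against the hydrogen, at the transition state, C9-C3 is further along than H7-O1. As for the saddle point as a whole, this is a central transition state.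

How high is it? The calculation finds a barrier of 46.8 kcal/mol above the separate reactants. As to that height, the blind forecast of 45.0 kcal/mol for the barrier came out 1.8 kcal/mol too low, which counts as a hit. The two sides compare with a reaction energy that comes to 14.3 kcal/mol. The way back has a reverse barrier of 32.5 kcal/mol above the separate products.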